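The groups that flank the moving bond are read first, from `c1(=O)c2[c:8]([n:9](-[c:1]3[cH:7]c(F)cc[c:4]3[Cl:2])[n:5]c2SC)[n:3]c([nH]1)C`, case A, and `[c:13]1([Cl:17])ccc[cH:14][c:11]1-[n:10]1[n:16]cc2[c:12]1n1c(c3c2C(=O)NC3=O)cc[cH:18]1`, case B. Next to the axis of case A, C8 belongs to a fused ring, N5 is bare, C4 bears a chlorine and C7 bears a hydrogen. Around N10-C11 of case B, N16 is bare, C12 belongs to a fused ring, C14 bears a hydrogen and C13 bears a chlorine. In both drawings a benzene ring hangs from a nitrogen of a pyrazole ring, and that pyrazole is fused along the carbon bonded to the same nitrogen. The drawings part at the atoms beyond the fused carbon. In case A, C8 is bonded to N3, a ring nitrogen carrying no hydrogen, and the fused partner is a pyrimidinone ring with a methyl group. In case B, C12 is bonded to the nitrogen of a pyrrole ring, and the pyrrole carbon bonded to that nitrogen carries H18, on the same edge as the benzene ring. Case A also has a fluorine on the ring carbon bonded to C7 and a methylthio group on the pyrazole carbon bonded to N5, while the pyrazole carbon bonded to N16 in case B carries hydrogen.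

Each shows a turn around the bond between two aromatic rings, by way of the flat form. Going through the plane brings C8 of case A past C7 and N5 past C4; at the top of the barrier C12 of case B faces C14 and N16 faces C13. A neural network potential named OrbMol v2 supplied energies and structures.

Take case A first. The twist of one ring against the other of case A reads 0° at the top of the barrier, against about 60° in the starting form and about 60° in the final form. At the top of the barrier, where C8 of case A meets C7, N3···H7 is down to 2.10 Å, and on the edge where N5 of case A faces C4, the closest contact at the top of the barrier is N5···Cl2 at 2.85 Å. N9-C1 of case A stays at 1.42 Å throughout.

Case B follows in the same order. The angle between the two ring planes of case B moves from about 70° through 24° at the top of the barrier to about 70°. On the edge where C12 of case B faces C14, the closest contact at the top of the barrier is H18···H14 at 1.73 Å, and where N16 of case B passes C13, the nearest approach is N16···Cl17 at 2.77 Å. At the top of the barrier N10-C11 of case B comes to 1.44 Å; it is 1.42 Å in the starting form and 1.42 Å in the final form.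

Now the energies. Gas-phase electronic energy is meant, counted from the first minimum. The calculation yields a 5.9 kcal/mol barrier for case A and a climb of 24.6 kcal/mol to the saddle point for case B. Each barrier comes from one starting conformer only. The end minus the start of case A is 0.0 kcal/mol, too little to call one the lower. The potential was built to copy ωB97M-V/def2-TZVPD. The end minus the start of case B comes to 0.1 kcal/mol, and the two count as level. A single saddle point was located for each molecule, and others may exist. The torsion C8-N9-C1-C4 of case A is 180° at the top of the barrier, whereas the torsion angle C12-N10-C11-C13 of case B is 141° at the top of the barrier. From case A to case B the barrier goes up by 18.7 kcal/mol. At the edge where the drawings part, the labelled contacts are N3 with H7 in case A and H18 with H14 in case B. These are different molecules, so a gap in barrier need not come from the axis alone.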